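What does the step below do to its bonds, and how does it stand within its class? In `FC(F)[C:1]1=[CH:8][C:2](=[O:6])[C:5](=[O:10])[O:3]1>>FC(F)[C:1]([CH:8]=[C:2]=[O:6])=[O:3].[C-:5]#[O+:10]`, a difluoromethyl group sits on C1, which is also bonded to O3 and C8; C8 carries one hydrogen and is bonded to the carbonyl carbon C2, and C2 is bonded to C5, the other carbonyl carbon, which is bonded to O3. The step drawn here, read from left to right, is a loss of carbon monoxide from a furan-2,3-dione to an alpha-oxoketene. The reactant is a single ring of five atoms, with two adjacent carbonyl groups and one carbon-carbon double bond. On the right stand two molecules: an open chain and carbon monoxide. Two bonds break, O3-C5 and C5-C2, and both belong to C5. C5 and O10 leave the ring as one unit, drawn with a triple bond, a formal negative charge on C5 and a formal positive charge on O10. The drawing shows no bond between atoms that were apart on the left. In the chain, C1-O3 rises to a double bond, which makes C1 a ketone carbon. C8-C1 drops to a single bond. C2-C8 rises to a double bond, and C2 now carries two double bonds, one to C8 and one to O6. Read along the chain, the atoms run C1, C8, C2, O6.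

Each reaction energy is taken between the separate, relaxed molecules of the two sides; the geometries come from B3LYP-D3(BJ)/def2-SVP and stay the same at both levels; the energies are electronic, in the gas phase. The reaction energy of this step is 16.5 kcal/mol at B3LYP-D3(BJ)/def2-SVP, 9.9 kcal/mol at ωB97M-V/def2-TZVP; that is a shift of -6.6 kcal/mol. In this class, with 350 steps counted, the median shift is -8.0 kcal/mol, with eight of ten between -8.7 kcal/mol and -6.3 kcal/mol; this step, one of those counted, lies inside that span. For a further step of this class, its reaction energy at B3LYP-D3(BJ)/def2-SVP less 8.0 kcal/mol stands for the one at ωB97M-V/def2-TZVP, allowing 1.7 kcal/mol (how far that span reaches from its median); the margin is on the shift between the two levels alone, not on how accurate either level is. On this step: 16.5 kcal/mol less 8.0 kcal/mol gives 8.5 kcal/mol; at ωB97M-V/def2-TZVP the calculation gives 9.9 kcal/mol, a gap of 1.4 kcal/mol, inside the margin.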